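At the reactant end two molecules lie side by side as a complex: `C[C:9](C)=[N+:5]=[N-:1]` and `C[C:3](C)=[CH2:2]`. In the diazo partner C9 carries two methyl groups and is drawn with a double bond to N5, which bears the positive formal charge; N1, the terminal nitrogen, bears the negative one. In the alkene, C2 is the methylene end and C3 carries two methyl groups.

The product is `C[C:9]1(C)[N:5]=[N:1][C:3](C)(C)[CH2:2]1`, a five-membered ring. Reading the two drawings against each other tells which bonds must change. C9-C2 forms. N1-C3 forms. C9-N5 drops to a single bond, and C2-C3 drops to a single bond as well. The nitrogen atoms end up joined by a double bond inside the ring, and both formal charges are gone.

Three things are open. How high is the barrier? Where on the path does the transition state lie? And how do the two new bonds stand at each point along the way?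

Some conventions are needed to follow the path. On the bonds, by bond order is meant the Wiberg bond order in the IAO basis, by charge the IAO charge. On the energies, unless something else is named, an energy here is an electronic energy at B3LYP-D3(BJ)/def2-SVP in the gas phase, and a barrier is counted from the complex of the two partners.

Where do the four reacting atoms stand near the start of the stretch? The two contacts to look at are the one between C9 and the methylene carbon and the one between N1 and the dimethyl-substituted carbon. In the calculation, at 3% of the stretch of the path in which the bonds change the electronic energy at B3LYP-D3(BJ)/def2-SVP in the gas phase is 9.0 kcal/mol above the complex of the two partners, with C9-C2 at 2.63 Å (bond order 0.06), N1-C3 at 2.62 Å (0.05).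

Does the path pause anywhere between the complex and the ring? According to the computed profile, the path runs in one stage.

Where is the top of the profile? Followed along the computed path, the transition state comes at 35% of the stretch of the path in which the bonds change. As for its character, judged by how far the bond changes have come, the transition state is early.

What do the two contacts look like at the middle of the stretch? The same two distances and their bond orders are the things to read, along with the energy. There, at 50% of the stretch of the path in which the bonds change the electronic energy at B3LYP-D3(BJ)/def2-SVP in the gas phase is 13.7 kcal/mol above the complex of the two partners, with C9-C2 at 2.09 Å (bond order 0.55), N1-C3 at 2.17 Å (0.44).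

At which place does each new bond pass the midpoint of its own change? For the carbon-carbon contact, C9-C2 reaches half of its change at 46% of the stretch of the path in which the bonds change. For the nitrogen-carbon contact, N1-C3 reaches half of its change at 53% of that stretch.

What remains is the height of the climb. The path's own summit gives a 16.7 kcal/mol barrier in electronic energy above the complex of the two partners at B3LYP-D3(BJ)/def2-SVP in the gas phase. A second energy evaluation on the same geometries yields an 18.2 kcal/mol barrier in electronic energy above the complex of the two partners at ωB97M-V/def2-TZVP//B3LYP-D3(BJ)/def2-SVP in the gas phase.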